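Take the reaction as drawn: `N(C(=O)c1nc(c(c(c1)N)/C=C/[C:5]#[CH:3])OCC)Cc1ccc(cc1)S(=O)(C)=O.[N:2](c1ccc(cc1)OC)=[N+:8]=[N-:7]>>[n:7]1[n:8][n:2](-c2ccc(cc2)OC)[cH:3][c:5]1/C=C/c1c(cc(C(NCc2ccc(cc2)S(=O)(C)=O)=O)nc1OCC)N`. What sits on the reacting atoms? In the substrate, C3 and C5 are the triple-bonded carbons. C3 carries one hydrogen, and C5 carries the alkene link to a substituted pyridine ring, where the ring carbon bearing that link has an amino group on one side and an ethoxy-bearing carbon on the other. In the anisyl azide, N2 is the nitrogen on the aromatic ring, which has a methoxy group opposite it. N8 is the central nitrogen with the formal plus charge, and N7 is the terminal nitrogen with the formal minus charge.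

In kind, the step is a cycloaddition of an azide to a terminal alkyne that gives the 1,4-triazole.

What has to change? C3-N2 forms and C5-N7 forms. The product carries a new five-membered ring. You now have some questions to answer. Which new bond is the longer at the saddle point? What do C3-C5, N2-N8 and N8-N7 look like there? Which partner gives electrons? How high does the barrier lie?

A word on terms: GFN2-xTB provided charges and Wiberg bond orders. OrbMol v2 (a neural network potential) supplied both geometries and energies. The potential was built to copy ωB97M-V with def2-TZVPD. A small network trained on like steps at the potential's target DFT level corrected geometries and energies alike.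

Take the lengths. C5-N7 in the transition state, 2.19 Å, is longer than C3-N2, 2.09 Å. The triazole, for comparison, has C3-N2 at 1.35 Å at the path's product end and C5-N7 at 1.36 Å at the path's end. The bond orders give C3-N2 with a bond order of 0.27 at the saddle point and C5-N7 with a bond order of 0.24.

And the bonds of the two reactants? The alkyne unit has C3-C5 with a bond order of 2.51 at the saddle. Inside the azide you read N2-N8 with a bond order of 1.43 and N8-N7 with a bond order of 2.09.

Which way does charge go? The substrate has given up electron density at the transition state, and the anisyl azide has taken up electron density at the saddle point.

Now for the energies. For the figures that come next, the zero is the separated molecules, with gas-phase electronic energy.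

How high is the step? The computation yields an activation barrier of 20.0 kcal/mol. A single starting conformer stands behind the barrier.

And the balance between the two sides? Computed, this step has a -72.4 kcal/mol reaction energy, between the isolated, relaxed molecules of both sides.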